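How high is the barrier when this copper complex meets this aryl bromide? The partners are a benzimidazole nucleoside and a copper bipyridine complex: `Nc1nc2c(cc(Cl)c[c:4]2[Br:1])n1[C@H]1O[C@H](CO)[C@@H](O)[C@H]1O.[Cu:3]<-1([N:2]2CCCC2=O)<-[n]2c(cccc2)-c2[n]1cccc2>>[Cu:3]<-1([Br:1])([N:2]2C(=O)CCC2)(<-[n]2c(cccc2)-c2cccc[n]12)[c:4]1cc(Cl)cc2n([C@@H]3[C@@H]([C@H](O)[C@H](O3)CO)O)c(nc12)N`. What happens here is an oxidative addition of an aryl halide to a neutral copper complex. In the nucleoside, Br1 sits on C4 of the benzene ring, which also carries a chlorine, while the azole ring carries an amino group and a sugar with its hydroxyl groups. In the drawing Cu3-C4 and Cu3-Br1 form while C4-Br1 breaks. Structures and energies stem from OrbMol v2, a neural network potential. In the starting complex Cu3 carries bipyridine and a deprotonated pyrrolidinone, and N2 is the ring nitrogen of that lactam, bonded to its carbonyl carbon. At the start the two drawn molecules form a single complex; at the start the aryl halide lies beside the complex and is not bound to Cu3, so the barrier holds its whole approach. The drawn end has Cu3 bonded to the bipyridine, N2, C4 and Br1 at once. All three points were calculated as singlets.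

The forecaster was given the structures, the type of step, the method and a remark on the start, and no number. The forecaster judged Cu3 electron-rich and sparsely coordinated, with the chelating bipyridine and the anionic N2 both pushing density onto it, and it reasoned that this favoured a concerted insertion into C4-Br1, with filled metal orbitals feeding the carbon-bromine antibonding orbital. It also reasoned that copper holds its d electrons tightly, which made the step costly and uphill and left the product only modestly stable. It judged that the chlorine and the fused electron-poor azole lowered the antibonding orbital a little, while the amino group handed some density back. It reasoned that the fused-ring nitrogen beside C4 spared that side a hydrogen and eased the approach, though its lone pair might repel the bromide or the amide a little. It expected the sugar hydroxyl groups to hydrogen-bond to the amide oxygen in the starting minimum, deepening the reference and adding to the barrier. It judged the charge separation at the transition state poorly stabilised in the gas phase, and it placed that saddle point fairly late, with Cu3-C4 nearly formed and C4-Br1 well stretched. It expected the new copper-carbon and copper-bromine bonds to repay the broken bond and the lost contacts nearly, but not fully.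

OrbMol v2 approximates ωB97M-V/def2-TZVPD; a small network trained at that level on similar steps corrected the electronic energies. The electronic energies hold no zero-point energy. Energies are gas-phase electronic energy, counted from the starting minimum. The path crosses a 33.9 kcal/mol barrier. The start is one located arrangement of the partners, in one conformer, which need not be the lowest. The guess for the barrier, 28.0 kcal/mol, ended up 5.9 kcal/mol too low. The second minimum sits 25.4 kcal/mol above the first; for the end minus the start the forecast stood at 9.0 kcal/mol, 16.4 kcal/mol too low. At the outset C4-Br1 is 1.89 Å, at the top 2.25 Å, at the finish 2.96 Å. At the top Cu3-C4 is 2.04 Å, at the finish 1.89 Å, and at the top Cu3-Br1 is 2.36 Å, at the finish 2.32 Å. On Cu3-C4 in the transition structure the forecaster named 2.00 Å, which is 0.04 Å too short; on C4-Br1 in the transition structure the forecaster offered 2.30 Å, which is 0.05 Å too long. The angle C4-Cu3-Br1 moves from 61° at the top to 89° at the finish, and the angle N2-Cu3-C4 goes from 89° at the top to 81° at the finish. Cu3-N2 passes from 1.96 Å at the top to 1.88 Å at the finish. The other steps of the cycle were left out. Copper holds one nitrogen of the chelating ligand only loosely at the end of this step.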